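The bonds to make and to change in `[CH2:6]=[O+:1][O-:5].O=C/[CH:7]=[CH:4]/c1ccco1>>O=C[C@H:7]1[O:5][O:1][CH2:6][C@@H:4]1c1ccco1` are C6-C4 and O5-C7, which have to be made, and C6-O1 and C4-C7, which go from double to single.

As drawn, from left to right, this step is a 1,3-dipolar cycloaddition of a carbonyl oxide to an alkene.

On the left stands `[CH2:6]=[O+:1][O-:5]`, the carbonyl oxide, a chain of three heavy atoms. Its methylene end is C6, which carries two hydrogens and no other group. C6 is double-bonded to O1, which carries the formal positive charge, and O1 is joined to the terminal oxygen O5, which carries the formal negative charge.

The alkene partner is `O=C/[CH:7]=[CH:4]/c1ccco1`. Its double bond runs between C7 and C4 and is drawn trans. C7 carries one hydrogen and an aldehyde group, whose carbonyl carbon is bonded straight to C7. C4 carries one hydrogen and a furan ring, joined through the ring carbon next to the furan oxygen. The aldehyde group and the furan ring both come through to the product as drawn, with their own bonds unchanged.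

Now across the arrow. C6-C4 forms, joining the methylene end of the oxide to the carbon that bears the furan ring. O5-C7 forms, joining the terminal oxygen to the carbon that bears the aldehyde group. C6-O1 drops to a single bond, and C4-C7 drops to a single bond. O1 and O5 stay joined to each other. The product carries no formal charges.

That product is `O=C[C@H:7]1[O:5][O:1][CH2:6][C@@H:4]1c1ccco1`. It has a five-membered ring, made up of C7, O5, O1, C6 and C4 in that order, with the two oxygens side by side. The aldehyde group stays on C7 and the furan ring stays on C4, and these two ring carbons are neighbours. C6 is the methylene of the ring. The transition state of this step has the exo shape, with the aldehyde's carbonyl group s-cis to the reacting C4-C7 double bond.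

Energies are electronic, at B3LYP-D3(BJ)/def2-SVP in the gas phase, counted from the complex of the two partners; how far a bond has come means the share made of its change in Wiberg bond order between the path's two ends. 1.7 kcal/mol is the barrier, -44.8 kcal/mol the reaction energy. The saddle point has C6-C4 at 2.27 Å (bond order 0.27) and O5-C7 at 2.31 Å (bond order 0.22). At the saddle point the two forming bonds have come 22% of their way on the mean; its class, 66 steps computed alike, has a median of 21%, with eight of ten from 17% to 27%: this step lies inside that span. Cut in two at their median reaction energy, -52.5 kcal/mol, these steps part so: the more downhill half has its saddle points at a median of 20%, the other half at 25%: in this class the bonds have come less far at the saddle points of the more downhill steps; this step is of the less downhill half. Three classes computed alike, in the order of their median reaction energies, each with that median and with the median of how far the bonds have come at its saddle points: this step's class, 66 steps: -52.5 kcal/mol, 21%; a 1,3-dipolar cycloaddition of a nitrile oxide to a carbonyl group, 50 steps: -28.4 kcal/mol, 30%; a loss of carbon monoxide from a pyrrole-2,3-dione to an imidoylketene, 182 steps: +37.8 kcal/mol, 74%. Eight of ten or more of the steps of this step's class keep within 6 points of its median; allow for as much on a next step of the class; less far the more downhill that next step is. On the same geometries the more reliable ωB97M-V/def2-TZVP puts this step's reaction energy about 7 kcal/mol lower than B3LYP-D3(BJ)/def2-SVP does, which would make it about -52 kcal/mol. At ωB97M-V/def2-TZVP the median reaction energy for this step's class would be about -58 kcal/mol in place of -52.5 kcal/mol. At ωB97M-V/def2-TZVP the median reaction energy for the 1,3-dipolar cycloaddition of a nitrile oxide to a carbonyl group would be about -38 kcal/mol in place of -28.4 kcal/mol. At ωB97M-V/def2-TZVP the median reaction energy for the loss of carbon monoxide from a pyrrole-2,3-dione to an imidoylketene would be about +29 kcal/mol in place of +37.8 kcal/mol.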